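At the reactant end of the path lie two partners, and the reaction as drawn is `N#CC[N:1]=[N+:2]=[N-:7].C[C:8]#[C:6]c1ccco1>>C[c:8]1[n:7][n:2][n:1](CC#N)[c:6]1-c1ccco1`. One partner is an azide, a chain of three nitrogens in which N1 carries a methylene group, that methylene carries the cyano group, N2 has a formal positive charge and N7 a formal negative charge. The other partner is an alkyne: C6 and C8 are joined by a triple bond, C8 carries a methyl group, and C6 carries a furan ring through the ring carbon next to the oxygen.

As drawn, from left to right, this step is a 1,3-dipolar cycloaddition of an azide to an alkyne.

Two bonds form, N1-C6 and N7-C8. Each joins an end of the nitrogen chain to a carbon of the triple bond, and N2 stays between N1 and N7. The cyanomethyl arm stays on N1, the furan ring on C6 and the methyl group on C8. The product as drawn holds a five-membered ring of three nitrogens and two carbons. The furan ring and the cyano group are drawn alike on both sides.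

Throughout, energies are given in electronic energy at B3LYP-D3(BJ)/def2-SVP in the gas phase and a barrier is counted from the complex of the two partners, unless something else is named. By bond order is meant the Wiberg bond order in the IAO basis. Three matters are open: where the transition state lies, how high it stands, and how far the new bonds have come there. How far apart do N1 and C6 stand, and N7 and C8, at the opening of the stretch in which the bonds change? 3% of the way along the stretch of the path in which the bonds change, the electronic energy at B3LYP-D3(BJ)/def2-SVP in the gas phase lies 16.8 kcal/mol above the complex of the two partners; N1-C6 measures 2.49 Å (bond order 0.07), N7-C8 measures 2.48 Å (0.08).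

Where does the transition state lie? The transition state is reached at 28% of the stretch of the path in which the bonds change.

What do N1-C6 and N7-C8 measure at that point? 28% of the way along the stretch of the path in which the bonds change, the electronic energy at B3LYP-D3(BJ)/def2-SVP in the gas phase lies 22.2 kcal/mol above the complex of the two partners; N1-C6 measures 2.27 Å (bond order 0.23), N7-C8 measures 2.13 Å (0.31).

How high does the climb go? The calculation gives a barrier that comes to 22.2 kcal/mol above the complex of the two partners, in electronic energy at B3LYP-D3(BJ)/def2-SVP in the gas phase. Beside it stands a barrier that comes to 25.9 kcal/mol above the complex of the two partners, in electronic energy at ωB97M-V/def2-TZVP//B3LYP-D3(BJ)/def2-SVP in the gas phase.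

Is this transition state early or late? Early or late is judged here by the bond orders: on average the two forming bonds have come 21% of their way at the transition state (early under 40%, late over 60%), which makes it early; the place on the way, in per cent of the stretch, is a second measure.

The path runs in one stage.

What do N1-C6 and N7-C8 measure towards the close of the stretch? 96% of the way along the stretch of the path in which the bonds change, the electronic energy at B3LYP-D3(BJ)/def2-SVP in the gas phase lies 42.6 kcal/mol below the complex of the two partners; N1-C6 measures 1.48 Å (bond order 1.11), N7-C8 measures 1.38 Å (1.27).

At 96% of that stretch the path is not yet at its end: the energy there lies 21.8 kcal/mol above the minimum at the product end of the path. The step carries a reaction energy of -64.4 kcal/mol between the minima at the two ends of the path, in electronic energy at B3LYP-D3(BJ)/def2-SVP in the gas phase.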